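`N#CC[C:6]1=[CH:7]CCC[C@H:1]1[N:5]=[N+:2]=[N-:3]`

The ring of the reactant has six atoms, all of them carbon. C1 carries one hydrogen and the azide group, attached through N5. Next to C1 stands C6, which bears the cyanomethyl group and is joined by a double bond to C7. C7 carries one hydrogen. C6 thus stands between the two ring carbons that exchange the azide group. The remaining three ring atoms are methylene groups, and they link C7 back to C1. In the azide chain N5 is bonded to N2 and N2 to N3, and N3 is the terminal atom. The cyano group is linked to C6 through a methylene group.

The step as drawn is `N#CC[C:6]1=[CH:7]CCC[C@H:1]1[N:5]=[N+:2]=[N-:3]>>N#CC[C:6]1=[CH:1]CCC[C@@H:7]1[N:3]=[N+:2]=[N-:5]`

Set the two sides against each other. N3-C7 forms and N5-C1 breaks. C6-C7 drops to a single bond and C1-C6 rises to a double bond. In the product the azide group is attached to C7 through N3, and N5 is the terminal atom. C6 keeps the cyanomethyl group on both sides.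

The step drawn here, read from left to right, is a [3,3]-sigmatropic shift of an allylic azide (Winstein rearrangement). The two sides of this step are mirror images of one molecule, which a drawing without stereo marks does not show: the step is degenerate.

The distances to follow along the path are N3-C7 and N5-C1. What follows is electronic energy at B3LYP-D3(BJ)/def2-SVP in the gas phase wherever nothing else is named, with each barrier counted from the minimum at the reactant end of the path. The bond orders are of Wiberg's kind, in the IAO basis. For these two pairs of atoms, at 1% of the stretch of the path in which the bonds change the electronic energy at B3LYP-D3(BJ)/def2-SVP in the gas phase is 8.9 kcal/mol above the minimum at the reactant end of the path, with N3-C7 at 2.74 Å (bond order 0.03), N5-C1 at 1.55 Å (0.85).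

Where on the way of the azide group from C1 to C7 does the transition state lie? The transition state lies at 50% of the stretch of the path in which the bonds change. The climb to it comes out as a barrier of 24.6 kcal/mol in electronic energy above the minimum at the reactant end of the path at B3LYP-D3(BJ)/def2-SVP in the gas phase. Next to that stands a barrier of 27.2 kcal/mol in electronic energy above the minimum at the reactant end of the path at ωB97M-V/def2-TZVP//B3LYP-D3(BJ)/def2-SVP in the gas phase.

How far have the bond changes come at the transition state? Judged by how far the bond changes have come at the transition state, 50% on average (under 40% early, over 60% late), the transition state is central; the per cent of the stretch says where it lies on the way, which is another measure.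

Do N3-C7 and N5-C1 change together, or one after the other? Along the path N3-C7 lags behind N5-C1. Each of the two has its own mark on the stretch: N5-C1 reaches half of its change at 36% of the stretch of the path in which the bonds change, and N3-C7 reaches half of its change at 64% of that stretch. Along the path the bonds change in one stage.

Back to N3-C7 and N5-C1 once more: at 99% of the stretch of the path in which the bonds change the electronic energy at B3LYP-D3(BJ)/def2-SVP in the gas phase is 8.7 kcal/mol above the minimum at the reactant end of the path, with N3-C7 at 1.55 Å (bond order 0.85), N5-C1 at 2.72 Å (0.03).

The point at 99% of that stretch is not the path's end: its energy stands 8.8 kcal/mol above the minimum at the product end of the path. The calculation finds a reaction energy in electronic energy between the minima at the two ends of the path at B3LYP-D3(BJ)/def2-SVP in the gas phase that comes to -0.1 kcal/mol.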